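`C[C:1]#[CH:6].CC(C)[S:3][OH:7]`

C6-H7 and C1-S3 have to be made and O7-H7 has to be broken in `C[C:1]#[CH:6].CC(C)[S:3][OH:7]>>CC(C)[S@@:3]([C:1](C)=[CH2:6])=[O:7]`. H7 starts on O7 of the acid and ends on C6, the terminal carbon of the triple bond. S3, which carries the isopropyl group, takes up C1, the alkyne carbon that bears the methyl group. C6-C1, triple on the left, is drawn double on the right. The sulfur atom keeps its oxygen, now drawn with a double bond. The step drawn here, read from left to right, is a syn addition of a sulfenic acid to an alkyne over five centres, giving the vinyl sulfoxide.

Where do the structures of this step come from? The saddle point and the minima on both sides were optimised at B3LYP-D3(BJ)/def2-SVP, and each other level taken up below is a single point on those geometries. The drawing shows which bonds change and gives no height, and two questions stand open: how high is the barrier at the level of the geometries, and what do the other levels give on the same structures?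

Unless the sentence names something else, read every energy as electronic energy at B3LYP-D3(BJ)/def2-SVP in the gas phase and every barrier as measured from the separated molecules.

What, then, does the geometry's own level say? Passing the saddle point costs the reacting pair a barrier of 8.4 kcal/mol at B3LYP-D3(BJ)/def2-SVP in the gas phase, in electronic energy, above the separated molecules. Between the two ends of the path, the calculation finds a reaction energy of -26.8 kcal/mol at B3LYP-D3(BJ)/def2-SVP in the gas phase, in electronic energy, between the separate, relaxed molecules of the two sides.

What does B3LYP/6-31G(d) give on these structures? For the saddle point, this single point has a barrier of 14.6 kcal/mol at B3LYP/6-31G(d)//B3LYP-D3(BJ)/def2-SVP in the gas phase, in electronic energy, above the separated molecules. For the two sides of the reaction, it has a reaction energy of -24.9 kcal/mol at B3LYP/6-31G(d)//B3LYP-D3(BJ)/def2-SVP in the gas phase, in electronic energy, between the separate, relaxed molecules of the two sides. With B3LYP-D3(BJ)/def2-SVP as the reference, B3LYP/6-31G(d)//B3LYP-D3(BJ)/def2-SVP gives a barrier, counted from the separated molecules, that is 6.2 kcal/mol higher, in electronic energy in the gas phase.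

Two levels remain, and their names share one basis set. What comes out at M06-2X/6-311+G(d,p)? The saddle point of the addition now stands at a barrier of 16.8 kcal/mol at M06-2X/6-311+G(d,p)//B3LYP-D3(BJ)/def2-SVP in the gas phase, in electronic energy, above the separated molecules. The vinyl sulfoxide and the separate starting molecules are set apart by a reaction energy of -20.8 kcal/mol at M06-2X/6-311+G(d,p)//B3LYP-D3(BJ)/def2-SVP in the gas phase, in electronic energy, between the separate, relaxed molecules of the two sides. With B3LYP-D3(BJ)/def2-SVP as the reference, M06-2X/6-311+G(d,p)//B3LYP-D3(BJ)/def2-SVP gives a barrier, counted from the separated molecules, that is 8.4 kcal/mol higher, in electronic energy in the gas phase.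

And what comes out at ωB97X-D/6-311+G(d,p), the last of the levels? Here the saddle point comes with a barrier of 16.8 kcal/mol at ωB97X-D/6-311+G(d,p)//B3LYP-D3(BJ)/def2-SVP in the gas phase, in electronic energy, above the separated molecules. The two sides of the reaction are set apart by a reaction energy of -23.8 kcal/mol at ωB97X-D/6-311+G(d,p)//B3LYP-D3(BJ)/def2-SVP in the gas phase, in electronic energy, between the separate, relaxed molecules of the two sides. With B3LYP-D3(BJ)/def2-SVP as the reference, ωB97X-D/6-311+G(d,p)//B3LYP-D3(BJ)/def2-SVP gives a barrier, counted from the separated molecules, that is 8.4 kcal/mol higher, in electronic energy in the gas phase. Outside that comparison, ωB97M-V/def2-TZVP, which benchmarks usually find more accurate, gives this step a barrier of 14.4 kcal/mol and a reaction energy of -30.8 kcal/mol on the same geometries.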